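`CC/[C:2](C)=[S+:3]/[O-:6].c1coc([C:4]#[CH:1])n1`

The ring of reacting atoms at the saddle point has five members, C2, S3, O6, C1 and C4, and the reaction as drawn names them: `CC/[C:2](C)=[S+:3]/[O-:6].c1coc([C:4]#[CH:1])n1>>CC[C@:2]1(C)[S:3][O:6][CH:1]=[C:4]1c1ncco1`.

The step drawn here, read from left to right, is a 1,3-dipolar cycloaddition of a sulfine (a thiocarbonyl oxide) to an alkyne.

What does the sulfine bring? It brings a chain of three atoms: C2, S3 and O6. C2 bears a methyl group and an ethyl group and is double-bonded to S3. S3 carries the formal positive charge and O6 the formal negative charge.

What does the alkyne bring? Its two reacting atoms are C4 and C1, joined by a triple bond. C1 is the terminal carbon and bears one hydrogen. C4 bears an oxazole ring, attached through the ring carbon that stands between the ring nitrogen and the ring oxygen. None of the bonds of that oxazole ring changes.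

Which end meets which? C2 meets C4, and O6 meets C1. The terminal carbon of the alkyne thus takes the oxygen, and the carbon with the oxazole ring takes the carbon with the methyl and ethyl groups.

Which bonds change? Two bonds form: C2-C4 and O6-C1. C2-S3 drops to a single bond. C4-C1, a triple bond in the alkyne, is drawn as a double bond in the product. S3-O6 is drawn as a single bond on both sides, and the formal charges on S3 and O6 are absent from the product.

What is new in the product? It has a new ring, which holds S3 and O6 side by side. C2 now bears four different groups and is drawn as a stereocentre, C1 still bears its hydrogen, and C4 still bears the oxazole ring.

In this class two molecules meet at the saddle point; level, geometries and harmonic frequencies: B3LYP-D3(BJ)/def2-SVP, gas phase; both barriers count from the separated molecules. Added here is the change in zero-point energy, the energy that a molecule's vibrations keep even at absolute zero. This reaction's barrier: 8.8 kcal/mol in electronic energy, 9.8 kcal/mol with zero-point energy; the correction is +1.0 kcal/mol. Over 615 counted reactions of the class: a median of +1.0 kcal/mol, +0.7 kcal/mol to +1.3 kcal/mol for four in five. What to try on a further reaction of the class: add 1.0 kcal/mol, allow a margin of 0.3 kcal/mol; at least four cases in five stayed inside that. Here: 9.8 kcal/mol by the sum, 9.8 kcal/mol by the calculation: 0.0 kcal/mol apart, inside the margin.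

How often such an estimate holds was counted on some computed cases of the class; for further cases it may hold less often.

The def2-SVP basis is too small for the bonds of oxidised sulfur. This step's electronic barrier is better taken from ωB97M-V/def2-TZVP, which on the same geometries gives 19.9 kcal/mol.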